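`CC(C)[C@@H:8]([CH2:3][CH:6]=[CH2:7])[CH:9]=[CH2:1]>>CC(C)/[CH:8]=[CH:9]\[CH2:1][CH2:7][CH:6]=[CH2:3]`

`C[Si](C)(C)O[C@@H:8]([CH2:3][CH:6]=[CH2:7])[CH:9]=[CH2:1]>>C[Si](C)(C)O/[CH:8]=[CH:9]\[CH2:1][CH2:7][CH:6]=[CH2:3]`

The two reactions shown share their class: either one, taken from left to right as drawn, is a Cope rearrangement.

The single change between the two structures is the group on C8: an isopropyl group in the isopropyl member, a trimethylsiloxy group in the trimethylsiloxy member. On the left-hand side of each reaction stands an open-chain molecule with two double bonds, C9-C1 and C7-C6, separated by C8 and C3, which are joined to one another. The right-hand side holds one open-chain molecule as well, with its carbons in the sequence C8, C9, C1, C7, C6, C3. The bond changes are common to both members. C7-C1 forms, a new bond between the two ends of the chain, and C3-C8 breaks. C8-C9 rises to a double bond and C6-C3 rises to a double bond, while C7-C6 drops to a single bond and C9-C1 drops to a single bond. The changed group stands directly on C8, an atom whose bonds change, on both sides. On the left-hand side C8 is a saturated carbon bonded to C3 and C9; on the right-hand side it is one end of the double bond to C9. The isopropyl group is attached to C8 through carbon, the trimethylsiloxy group through oxygen.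

A reaction energy is, for both members, the difference between the reactant and the product, each at its lowest located minimum, left-hand side subtracted from right-hand side; lower means further towards the negative; at 1.0 kcal/mol or less apart, two reaction energies are too close to call; the four reaction energies are computed at B3LYP-D3(BJ)/def2-SVP for the gas phase; the same structures, optimised at B3LYP-D3(BJ)/def2-SVP, are used for both kinds of energy, and the harmonic frequencies come from that level; free energy is meant at 298.15 K, with each molecule as an ideal gas at 1 atm. The reaction energies in electronic energy are -2.3 kcal/mol (the isopropyl member) and -3.6 kcal/mol (the trimethylsiloxy member): a difference of 1.3 kcal/mol, and the trimethylsiloxy member lies lower. In free energy, -2.8 kcal/mol is computed as the reaction energy of the isopropyl member, -3.7 kcal/mol as that of the trimethylsiloxy member; neither is named as the lower, since 0.9 kcal/mol is too close to call. On paper, the trimethylsiloxy member's reaction forwards and the isopropyl member's backwards add up to an exchange, whose energy is the trimethylsiloxy member's reaction energy less the isopropyl member's. The isopropyl member's reaction energy shifts by -0.5 kcal/mol between electronic energy and free energy; the trimethylsiloxy member's shifts by -0.1 kcal/mol: the difference goes from -1.3 kcal/mol to -0.9 kcal/mol, a change of 0.4 kcal/mol. The count for this class covers 218 pairs built from 172 reactions: the median shift of a reaction energy is 0.6 kcal/mol in size, the median change of a difference 0.7 kcal/mol; eight in ten differences change by 1.1 kcal/mol or less; ranking is possible in electronic energy for 157 pairs: in free energy the ranking comes out the same in 135, opposite in none, too close to call in 22; this pair is part of that count. On a further pair from this class, the difference in electronic energy serves as the estimate in free energy, to within 1.1 kcal/mol eight times out of ten; in 135 of the 157 ranked pairs the lower member stays the same; for a single reaction energy the median shift, 0.6 kcal/mol, is not above the 0.7 kcal/mol by which a difference changes; agreement between the two settings is counted; the accuracy of the harmonic treatment is a separate matter. This pair: a change of 0.4 kcal/mol in the difference, within the 1.1 kcal/mol that covers eight pairs in ten; the ranking that can be given in electronic energy, with the trimethylsiloxy member lower, is too close to call in free energy.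

How often such an estimate holds was counted on some computed cases of the class; for further cases it may hold less often.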